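Here is the reaction, and you start from the groups around its reacting atoms: `CN(C)C(=O)[C:7]1=[C:8](Cl)[C:1](=[O:5])[C:3](=[O:6])[O:10]1>>CN(C)C(=O)[C:7]([C:8](Cl)=[C:1]=[O:5])=[O:10].[C-:3]#[O+:6]`. As drawn, from left to right, this step is a loss of carbon monoxide from a furan-2,3-dione to an alpha-oxoketene. What sits where in `CN(C)C(=O)[C:7]1=[C:8](Cl)[C:1](=[O:5])[C:3](=[O:6])[O:10]1`? The reactant is a five-membered ring with one oxygen in it. C7 carries the dimethylamide group through that group's carbonyl carbon, and C8 carries a chlorine. C1 and C3 are neighbouring ring carbons, each a carbonyl carbon, with O5 on C1 and O6 on C3. O10 is the ring oxygen, joined to C3 and C7. Which bonds break? Two of them: O10-C3 and C3-C1, the two that hold C3 in the ring. C3 and O6 leave as `[C-]#[O+]`, where the drawing has a triple bond between them, with a formal negative charge on carbon and a formal positive charge on oxygen. What becomes of the remaining atoms? They form the open chain `CN(C)C(=O)[C:7](=[O:10])[C:8](Cl)=[C:1]=[O:5]`. O10-C7 rises to a double bond, giving a ketone carbonyl beside the amide. C8-C7 drops to a single bond. C1-C8 rises to a double bond, and C1 with O5 completes the ketene. The structures are the gas-phase ones throughout, and a solvent model is laid on them in single-point calculations; one level serves throughout, B3LYP-D3(BJ)/def2-SVP, and the energies are electronic; barriers are heights above the reactant at its lowest located minimum. This step has a barrier of 28.1 kcal/mol in the gas phase and one of 29.5 kcal/mol in a conductor-like polarizable continuum model of toluene, a shift of +1.4 kcal/mol with the change of medium. Among the steps counted for the class, 368 in all, this change of medium moves the barrier by +1.7 kcal/mol in the median; +0.9 kcal/mol to +2.0 kcal/mol covers eight of ten steps; this step belongs to those counted and lies within that span. As for a further step of this class, add 1.7 kcal/mol to its barrier in the gas phase to estimate the one in the conductor-like model of toluene; the margin that goes with the estimate is 0.8 kcal/mol, the span's greatest distance from the median; no error of a continuum model is in that margin, only the spread of the shift. Carried out on this step, the rule gives 28.1 kcal/mol plus 1.7 kcal/mol, that is 29.8 kcal/mol; the barrier computed in the conductor-like model of toluene is 29.5 kcal/mol; the gap, 0.3 kcal/mol, lies inside the margin; with nothing added the gap would be 1.4 kcal/mol.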